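The question: how high is the barrier of the step `COC(=O)c1cc[c:9]([O:5]/[C:3](C)=[N:2]/C)cc1>>COC(=O)c1cc[c:9]([N:2](C)[C:3](C)=[O:5])cc1`, and what does that figure depend on?

In the reactant `C/[N:2]=[C:3](\C)[O:5][c:9]1ccc(C(=O)OC)cc1`, C9 is a carbon of a benzene ring that carries the methyl ester group para to it. C9 is bonded to O5, and O5 is bonded to C3. C3 bears a methyl group and is double-bonded to N2, which bears the other methyl group. In the product `COC(=O)c1cc[c:9]([N:2](C)[C:3](C)=[O:5])cc1`, N2 is bonded to C9 and to C3, and O5 is the carbonyl oxygen on C3. C9-N2 forms and C9-O5 breaks, while O5-C3 rises to a double bond and C3-N2 drops to a single bond. The step drawn here, read from left to right, is a Chapman rearrangement.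

From the structures one would expect N2 to attack C9 as the oxygen departs, with nucleophile and leaving group tied together through C3. The forecaster pictured a tight cycle of C9, O5, C3 and N2 at the transition state. It reasoned that such a geometry should make the step hard to pass. The forecaster argued that the ester group should ease it by taking up negative charge on the ring. The forecaster judged that the tertiary amide of the product should lie clearly below the imidate. It reasoned that the amide and the conjugation of the new aryl-nitrogen bond with the ring would pay for the change.

The level is ωB97M-V/def2-TZVP//B3LYP-D3(BJ)/def2-SVP in the gas phase and the energies are given in electronic energy, unless something else is named; a barrier is counted from the reactant at its lowest located minimum. For this step the calculation gives a barrier in electronic energy above the reactant at its lowest located minimum at ωB97M-V/def2-TZVP//B3LYP-D3(BJ)/def2-SVP in the gas phase that comes to 37.3 kcal/mol. The blind forecast of 38.0 kcal/mol for the barrier in electronic energy above the reactant at its lowest located minimum at ωB97M-V/def2-TZVP//B3LYP-D3(BJ)/def2-SVP in the gas phase lies 0.7 kcal/mol over the calculated value and counts as a hit.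

The barrier can also be counted from the structure that the path itself starts from. That count yields a barrier in electronic energy above the minimum at the reactant end of the path at ωB97M-V/def2-TZVP//B3LYP-D3(BJ)/def2-SVP in the gas phase that comes to 37.3 kcal/mol.

Next comes the level of theory, on unchanged geometries. With the saddle point and the minima on both sides kept as optimised at B3LYP-D3(BJ)/def2-SVP, the barrier in electronic energy above the reactant at its lowest located minimum in the gas phase comes to 37.4 kcal/mol at B3LYP-D3(BJ)/def2-SVP, 37.2 kcal/mol at B3LYP-D3(BJ)/def2-TZVP, 40.0 kcal/mol at M06-2X/def2-TZVP, 37.0 kcal/mol at ωB97X-D/6-311+G(d,p) and 37.3 kcal/mol at ωB97M-V/def2-TZVP. Each comparison has a shift of its own. Staying with one functional, going from B3LYP-D3(BJ)/def2-SVP to B3LYP-D3(BJ)/def2-TZVP//B3LYP-D3(BJ)/def2-SVP, in electronic energy in the gas phase, moves the barrier, counted from the reactant at its lowest located minimum, by 0.2 kcal/mol, which counts as about the same. Changing the functional as well, going from B3LYP-D3(BJ)/def2-SVP to ωB97X-D/6-311+G(d,p)//B3LYP-D3(BJ)/def2-SVP, in electronic energy in the gas phase, moves the barrier, counted from the reactant at its lowest located minimum, by 0.4 kcal/mol, which counts as about the same. In a further comparison, going from B3LYP-D3(BJ)/def2-SVP to M06-2X/def2-TZVP//B3LYP-D3(BJ)/def2-SVP, in electronic energy in the gas phase, raises the barrier, counted from the reactant at its lowest located minimum, by 2.6 kcal/mol.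

Last comes where the step leads. The step shows a reaction energy of -17.8 kcal/mol in electronic energy between the minima at the two ends of the path at ωB97M-V/def2-TZVP//B3LYP-D3(BJ)/def2-SVP in the gas phase. A second figure is a reaction energy of -18.9 kcal/mol in electronic energy between the minima at the two ends of the path at B3LYP-D3(BJ)/def2-SVP in the gas phase. A third is a reaction energy of -19.2 kcal/mol in electronic energy between the separate, relaxed molecules of the two sides at ωB97M-V/def2-TZVP//B3LYP-D3(BJ)/def2-SVP in the gas phase. The blind forecast of -17.0 kcal/mol for the reaction energy in electronic energy between the separate, relaxed molecules of the two sides at ωB97M-V/def2-TZVP//B3LYP-D3(BJ)/def2-SVP in the gas phase lies 2.2 kcal/mol over the calculated value.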